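Which bonds change in `C[CH:6](C)[CH2:2][N+:1](C)(C)[O-:7]>>C[C:6](C)=[CH2:2].C[N:1](C)[OH:7]`, and what stands on each side? The step drawn here, read from left to right, is a Cope elimination.

H6-O7 is the new bond, and H6-C6 and C2-N1 are the two that break. On the left stands one molecule, `C[CH:6](C)[CH2:2][N+:1](C)(C)[O-:7]`, an amine oxide. Its N1 carries a positive formal charge and is bonded to O7, which carries a negative one, to C2 and to two methyl groups. C2 is a methylene carbon bonded to C6, and C6 bears H6 and two methyl groups. C2-N1 is the one link between the carbon chain and the nitrogen, and its break gives the two product molecules. On the right stand those two molecules. `[CH2:2]=[C:6](C)C`, isobutene, holds C2 and C6, and C6-C2 rises to a double bond there. `C[N:1](C)[OH:7]`, a hydroxylamine, carries the former H6 on O7, and its N1 and O7 are neutral.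

Everything here is at B3LYP-D3(BJ)/def2-SVP in the gas phase, the geometries and harmonic frequencies too; in this class one molecule becomes two; a reaction energy here is the product side's energy less the reactant side's, taken between the separate, relaxed molecules of the two sides; 298.15 K, every species an ideal gas at 1 atm. The electronic reaction energy of this step, 2.3 kcal/mol, becomes -14.2 kcal/mol in free energy: the correction amounts to -16.5 kcal/mol. The entropy term alone comes to -13.3 kcal/mol: two molecules move and turn freely where one did, and what was vibration is now free motion; zero-point energy and thermal enthalpy make up the other -3.2 kcal/mol of the correction. Over all 8,144 computed steps in which one molecule becomes two, whatever their class, none larger than 24 non-hydrogen atoms, the middle one of the corrections is -15.1 kcal/mol; four in five stay between -17.1 kcal/mol and -13.3 kcal/mol; so a step of no known class is estimated by its electronic reaction energy less 15.1 kcal/mol, with 2.0 kcal/mol as the margin. The margin is too narrow for some kinds of splitting, though, which take off about 18 kcal/mol. Counting this class alone, 66 steps give a median correction of -17.1 kcal/mol, four in five between -18.4 kcal/mol and -16.2 kcal/mol; the step told here stands inside that range. The class's rule gives a further step's reaction energy in free energy as its electronic reaction energy less 17.1 kcal/mol, give or take 1.3 kcal/mol, that range's farthest reach from its median; neither margin says how accurate a reaction energy is at this level: each measures the spread of the correction. The coarser rule, worked on this step, gives -12.8 kcal/mol where the calculation has -14.2 kcal/mol: 1.4 kcal/mol apart, inside the coarser rule's margin of 2.0 kcal/mol. By the class's rule the estimate is 2.3 kcal/mol less 17.1 kcal/mol, or -14.8 kcal/mol: a gap of 0.6 kcal/mol to the computed -14.2 kcal/mol, inside that rule's margin of 1.3 kcal/mol; of the two the class's rule lands nearer.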